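If I swap the group on the nitrogen of a nitrone that adds to an alkene, how high is the barrier for each group, and what else changes along with it?

Start with the drawings, before any energy. Take the cyclopropyl member, `C1CC1[N+:5](=[CH2:8])[O-:7].N#CC[CH:6]=[CH2:4]>>N#CC[C@H:6]1[O:7][N:5](C2CC2)[CH2:8][CH2:4]1`. The nitrogen N5 carries the group that varies, the oxygen O7 with its negative formal charge, and a double bond to the methylene carbon C8, and N5 itself bears the positive formal charge. On the other side stands `[CH2:4]=[CH:6]CC#N`, the alkene whose terminal methylene is C4 and whose inner carbon C6 bears a methylene with the cyano group. This alkene is the partner in all five members.

Two bonds form, C8-C4 and O7-C6. The reacting atoms form a ring of five atoms: C8, N5 and O7 from the nitrone, C4 and C6 from the alkene. C8-N5 drops to a single bond, and C4-C6 drops to a single bond. In the product, `N#CC[C@@H:6]1[CH2:4][CH2:8][N:5](C2CC2)[O:7]1`, the chain with the cyano group stays on C6, next to O7, and N5 keeps its group.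

What differs, then, sits on N5, directly on a reacting atom. The attached carbon of that group stands two bonds from C8 and two bonds from O7. Every member puts a carbon on N5, and the drawings sort the members by that carbon. In the cyclopropyl member `C=[N+]([O-])C1CC1` and the phenyl member `C=[N+]([O-])c1ccccc1` it is a ring carbon, of a saturated three-membered ring in one and of a benzene ring in the other. In the ethyl member `C=[N+]([O-])CC`, the (methoxycarbonyl)methyl member `C=[N+]([O-])CC(=O)OC` and the allyl member `C=CC[N+](=C)[O-]` it is a methylene carbon. There the next atom along is a methyl carbon, an ester carbonyl carbon, or a carbon of a terminal double bond.

How high is the climb for each group? One convention for everything that comes next: energies are given in electronic energy at ωB97M-V/def2-TZVP//B3LYP-D3(BJ)/def2-SVP in the gas phase, unless something else is named, and a barrier is counted from the separated molecules. Set the cyclopropyl group beside the ethyl group: the barrier in electronic energy above the separated molecules at ωB97M-V/def2-TZVP//B3LYP-D3(BJ)/def2-SVP in the gas phase for the cyclopropyl member, 9.2 kcal/mol, and that for the ethyl member, 8.9 kcal/mol, are about the same. Now the ester-bearing group and the phenyl group: the barrier in electronic energy above the separated molecules at ωB97M-V/def2-TZVP//B3LYP-D3(BJ)/def2-SVP in the gas phase for the (methoxycarbonyl)methyl member, 7.3 kcal/mol, is higher than that for the phenyl member, 5.0 kcal/mol. The allyl group remains, and it comes with an 8.3 kcal/mol barrier in electronic energy above the separated molecules at ωB97M-V/def2-TZVP//B3LYP-D3(BJ)/def2-SVP in the gas phase for the allyl member. Over all five, the calculation gives a range of 4.2 kcal/mol between the lowest and the highest value of the barrier in electronic energy above the separated molecules at ωB97M-V/def2-TZVP//B3LYP-D3(BJ)/def2-SVP in the gas phase in the series.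

Now look at the saddle point itself. How far have the two new bonds come there? One more convention: bond orders are Wiberg bond orders in the IAO basis and charges are IAO charges, at B3LYP-D3(BJ)/def2-SVP. Take C8-C4 in the two members with a ring carbon on N5: C8-C4 stands at 45% of its change in bond order at the transition state of the cyclopropyl member, and C8-C4 stands at 39% of its change in bond order at the transition state of the phenyl member. Among the three members with a methylene carbon on N5, C8-C4 stands at 42% of its change in bond order at the transition state of the ethyl member, C8-C4 stands at 40% of its change in bond order at the transition state of the (methoxycarbonyl)methyl member, and C8-C4 stands at 43% of its change in bond order at the transition state of the allyl member. For O7-C6 in the ring-carbon pair, O7-C6 stands at 35% of its change in bond order at the transition state of the cyclopropyl member, and O7-C6 stands at 31% of its change in bond order at the transition state of the phenyl member. In the methylene trio, O7-C6 stands at 35% of its change in bond order at the transition state of the ethyl member, O7-C6 stands at 33% of its change in bond order at the transition state of the (methoxycarbonyl)methyl member, and O7-C6 stands at 35% of its change in bond order at the transition state of the allyl member.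

Where does that leave each saddle point on the path? The transition state of the cyclopropyl member is central, and the transition state of the phenyl member is early. The transition state of the ethyl member is early, the transition state of the (methoxycarbonyl)methyl member is early, and the transition state of the allyl member is early.

Charges can be laid side by side in the same way, here for C4, the alkene carbon that is bonding to C8. For the ring-carbon pair the calculation has a charge of -0.32 e on C4 at the transition state of the cyclopropyl member and a charge of -0.32 e on C4 at the transition state of the phenyl member. The methylene trio shows a charge of -0.33 e on C4 at the transition state of the ethyl member, a charge of -0.33 e on C4 at the transition state of the (methoxycarbonyl)methyl member, and a charge of -0.32 e on C4 at the transition state of the allyl member.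

Now the product side of the step. In the calculation, in rising order of the reaction energy in electronic energy between the separate, relaxed molecules of the two sides at ωB97M-V/def2-TZVP//B3LYP-D3(BJ)/def2-SVP in the gas phase: the phenyl member, -41.6 kcal/mol; the allyl member, -39.0 kcal/mol, and the (methoxycarbonyl)methyl member, -38.8 kcal/mol, about the same; the cyclopropyl member, -37.2 kcal/mol, and the ethyl member, -36.4 kcal/mol, about the same. Does the reaction energy go along with the barrier here? Among the five members, in every pair that differs in both, the lower barrier in electronic energy above the separated molecules at ωB97M-V/def2-TZVP//B3LYP-D3(BJ)/def2-SVP in the gas phase goes with the lower reaction energy between the separate, relaxed molecules of the two sides.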